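Student: When someone quotes "the barrier" for the rearrangement of `C=CC[S@+](C)[CH-][N+](=O)[O-]`, which number do they mean?

Tutor: Let us begin with the drawing, `C[S@@+:9]([CH2:6][CH:5]=[CH2:8])[CH-:2][N+:3](=O)[O-]>>C[S:9][C@H:2]([CH2:8][CH:5]=[CH2:6])[N+:3](=O)[O-]`. The sulfur S9 carries a formal positive charge and three carbon groups: a methyl group, the allyl chain that begins at C6, and the carbon C2. C2 carries a formal negative charge and is bonded to the nitro nitrogen N3. The allyl chain runs from C6 through C5 to the terminal methylene C8. To reach the product `[CH2:6]=[CH:5][CH2:8][C@@H:2]([S:9]C)[N+:3](=O)[O-]`, C8-C2 forms and C6-S9 breaks. Within the chain, C5-C6 rises to a double bond and C8-C5 drops to a single bond. The reacting atoms S9, C6, C5, C8 and C2 make up a ring of five atoms at the transition state. The product is drawn with neither sulfur nor C2 charged.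

What would one say from the structures alone? A forecaster reasoned that a charge-separated reactant should release energy on collapsing to a neutral product. It reasoned that the nitro group would spread the negative charge of C2 and make the reactant more stable than a plain ylide. The forecaster concluded that this stabilisation would be partly lost at a tetrahedral C2, so that the reaction energy should be less negative. It also expected the barrier to be pushed up, since the carbon should be a poorer nucleophile.

Now an energy needs a convention. For everything I quote, the level is ωB97M-V/def2-TZVP//B3LYP-D3(BJ)/def2-SVP in the gas phase and the energies are given in electronic energy, unless something else is named; a barrier is counted from the reactant at its lowest located minimum. With that zero, the climb to the saddle point is a barrier in electronic energy above the reactant at its lowest located minimum at ωB97M-V/def2-TZVP//B3LYP-D3(BJ)/def2-SVP in the gas phase that comes to 9.9 kcal/mol. On the height of the climb: the blind forecast of 16.0 kcal/mol for the barrier in electronic energy above the reactant at its lowest located minimum at ωB97M-V/def2-TZVP//B3LYP-D3(BJ)/def2-SVP in the gas phase lies 6.1 kcal/mol over the calculated value. Across the whole step the calculation finds a -41.3 kcal/mol reaction energy in electronic energy between the separate, relaxed molecules of the two sides at ωB97M-V/def2-TZVP//B3LYP-D3(BJ)/def2-SVP in the gas phase. The blind forecast of -27.0 kcal/mol for the reaction energy in electronic energy between the separate, relaxed molecules of the two sides at ωB97M-V/def2-TZVP//B3LYP-D3(BJ)/def2-SVP in the gas phase lies 14.3 kcal/mol over the calculated value.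

There is a second starting point, the minimum in which the path itself ends on the reactant side. Counting from there yields a barrier in electronic energy above the minimum at the reactant end of the path at ωB97M-V/def2-TZVP//B3LYP-D3(BJ)/def2-SVP in the gas phase that comes to 9.9 kcal/mol.

Next comes the level of theory, with the geometries untouched: with the saddle point and the minima on both sides kept as optimised at B3LYP-D3(BJ)/def2-SVP, the barrier in electronic energy above the reactant at its lowest located minimum in the gas phase comes to 3.4 kcal/mol at B3LYP-D3(BJ)/def2-SVP, 4.0 kcal/mol at B3LYP/6-31G(d), 7.4 kcal/mol at PBE0-D3(BJ)/def2-TZVP, 10.0 kcal/mol at ωB97X-D/def2-TZVP and 9.9 kcal/mol at ωB97M-V/def2-TZVP. Against the level of the geometry itself, each change can be stated separately. For the other small-basis level, in electronic energy in the gas phase, the change from B3LYP-D3(BJ)/def2-SVP to B3LYP/6-31G(d)//B3LYP-D3(BJ)/def2-SVP moves the barrier, counted from the reactant at its lowest located minimum, by 0.5 kcal/mol, which counts as about the same (this shift includes the effect of dropping the dispersion correction). For the next one, in electronic energy in the gas phase, the change from B3LYP-D3(BJ)/def2-SVP to PBE0-D3(BJ)/def2-TZVP//B3LYP-D3(BJ)/def2-SVP raises the barrier, counted from the reactant at its lowest located minimum, by 4.0 kcal/mol. And finally, in electronic energy in the gas phase, the change from B3LYP-D3(BJ)/def2-SVP to ωB97X-D/def2-TZVP//B3LYP-D3(BJ)/def2-SVP raises the barrier, counted from the reactant at its lowest located minimum, by 6.6 kcal/mol.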